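`COC[C@@]1(C)C[C@@H:4]2[CH:8]=[N:9][C@@:3]1(C)[N:6]=[N:7]2`

A: Start with the groups. C3 carries a methyl group, and the carbon beside it in the ring is quaternary, with another methyl group and a methoxymethyl group. C4 carries a hydrogen, and the carbon beside it is a methylene. The step as drawn is `COC[C@@]1(C)C[C@@H:4]2[CH:8]=[N:9][C@@:3]1(C)[N:6]=[N:7]2>>COC[C@@]1(C)C[CH:4]=[CH:8][N:9]=[C:3]1C.[N:7]#[N:6]`.

B: So C3 and C4 are bridgeheads. What links them?

A: Three bridges of two atoms each. N6 and N7 share a double bond, with N6 on C3 and N7 on C4. N9 and C8 share a double bond, with N9 on C3 and C8 on C4. The third bridge is the quaternary carbon and the methylene. Any two of these bridges make up a six-membered ring.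

B: Which bonds have to go?

A: C3-N6 breaks and N7-C4 breaks. Those two tie the nitrogen bridge to the rest of the molecule, so it leaves as `[N:7]#[N:6]`, and N6-N7 rises to a triple bond. No new bond forms between atoms that were apart.

B: And the two bridges that remain?

A: They make up the one six-membered ring of `COC[C@@]1(C)C[CH:4]=[CH:8][N:9]=[C:3]1C`. C3-N9 rises to a double bond, C8-N9 drops to a single bond, and C4-C8 rises to a double bond.

B: So N9 keeps both of its ring neighbours and changes the partner of its double bond?

A: Yes, that partner is now C3, and C8 shares its double bond with C4.

B: What becomes of the stereocentres?

A: Three are drawn in the reactant: C3, C4 and the quaternary carbon. In the product C3 and C4 each carry a double bond, and the quaternary carbon is the one stereocentre drawn. The methoxymethyl group stays on that carbon, and none of its bonds changes.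

B: How high does the calculation place this step?

A: Energies are electronic, at B3LYP-D3(BJ)/def2-SVP; the barrier is counted from the minimum at the reactant end of the path; each number in a solvent rests on single points at the gas-phase geometries and is set against the gas phase; 0.5 kcal/mol or less counts as about the same. For this loss of the nitrogen bridge the calculation finds a barrier of 7.1 kcal/mol in the gas phase.

B: In acetonitrile the conductor-like model raises the barrier by 1.7 kcal/mol and SMD raises it by 2.1 kcal/mol.

A: In toluene the conductor-like model raises the barrier by 0.9 kcal/mol and SMD raises it by 1.1 kcal/mol.

B: Acetonitrile leaves the barrier 0.8 kcal/mol above where toluene leaves it, both in the conductor-like model.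

A: Charges are IAO charges.

B: The labelled atoms are C3, C4, C8, N6, N7 and N9: C3-N6 and N7-C4 break, C3-N9 and C4-C8 rise to double bonds, C8-N9 drops to a single bond, and N6-N7 rises to a triple bond.

A: The labelled atoms bear about as much charge, whatever its sign, at the transition state as at the reactant end of the path. Of every 100 steps computed alike whose labelled atoms bear about as much charge, signs aside, at the transition state, acetonitrile in the conductor-like model lowers the barrier in 51, leaves it about the same in 33 and raises it in 16: this step is one of the 16 with the higher barrier; in SMD acetonitrile raises this step's barrier.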